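Which bonds have to be made and broken here? You read that off the reaction as drawn: `COC[C:1]#[N+:9][N-:2][C:6](C)=[O:8]>>COC[c:1]1[n:9][n:2][c:6](C)[o:8]1`. As drawn, from left to right, this step is a ring closure of an N-acyl nitrile imine to a 1,3,4-oxadiazole.

On the left you have an open chain: C1 is triple-bonded to N9, N9 carries a formal plus charge, N2 carries a formal minus charge, and N2 bears an acetyl group, whose carbonyl is C6 and O8. On the right you have a neutral five-membered ring with two nitrogens and one oxygen in it. Which bond is new? C1-O8 forms, and it closes the ring. Which bond is gone? None is gone outright; what you see instead is a change in drawn bond orders. C6-O8 drops to a single bond. N2-C6 rises to a double bond. C1-N9 is a triple bond on the left and a double bond in the ring. And what sits at the two carbons? C1 bears a methoxymethyl group, and C6 bears a methyl group.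

Geometries, harmonic frequencies and energies are all computed at B3LYP-D3(BJ)/def2-SVP in the gas phase; in this class one molecule becomes another; each reaction energy is the difference between the reactant and the product, each at its lowest located minimum: what the product side has, less what the reactant side has. The electronic reaction energy of this step, -31.6 kcal/mol, becomes -29.9 kcal/mol with zero-point energy: the correction amounts to +1.7 kcal/mol. Every vibration keeps some energy even at absolute zero, its zero-point energy; the number of molecules stays the same, so no free motion is traded for vibration: the correction comes from vibrations that have grown stiffer or softer. Leaving the class aside and counting all 14,077 computed steps in which one molecule becomes another, none larger than 26 non-hydrogen atoms, around a median of 0.0 kcal/mol, four in five of the corrections lie from -0.9 kcal/mol to +1.8 kcal/mol; without a class to go by, the estimate is the electronic reaction energy itself, give or take 1.8 kcal/mol. Among 134 counted steps of this class the median correction is +1.6 kcal/mol; +1.5 kcal/mol to +1.9 kcal/mol holds four in five; the step told here stands inside that range. The finer rule puts the reaction energy with zero-point energy of a further step of the class at its electronic reaction energy plus 1.6 kcal/mol, margin 0.3 kcal/mol, as far as that range reaches from the median; both margins are on the correction between the two kinds of energy, neither on the level's own error. Worked on this step, the rule by the count of molecules keeps -31.6 kcal/mol; computed: -29.9 kcal/mol; 1.7 kcal/mol apart, inside the count's margin of 1.8 kcal/mol. By the class's median, -31.6 kcal/mol plus 1.6 kcal/mol, the estimate for this step is -30.0 kcal/mol: a gap of 0.1 kcal/mol to the computed -29.9 kcal/mol, inside the class's margin of 0.3 kcal/mol; of the two the class's rule lands nearer. On the same geometries the more reliable ωB97M-V/def2-TZVP gives this step an electronic reaction energy of -41.4 kcal/mol.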